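`CS[C:2](=[S:1])[O:7][C@@H:8](C=O)[CH3:4]`

I read the drawing. C8 carries the aldehyde group, one hydrogen, O7 and the methyl carbon C4. H4 sits on C4. O7 links C8 to C2. C2 carries S1 by a double bond and also a methylthio group. Here is the step as drawn: `CS[C:2](=[S:1])[O:7][C@@H:8](C=O)[CH3:4]>>CS[C:2]([SH:1])=[O:7].O=C[CH:8]=[CH2:4]`. The step drawn here, read from left to right, is a Chugaev elimination. On the right stand `CS[C:2](=[O:7])[SH:1]`, which holds S1 with the former H4 on it, and `[CH2:4]=[CH:8]C=O`, which holds C4, C8 and the aldehyde group.

I list what must change. H4-S1 forms. H4-C4 breaks. C8-O7 breaks. C4-C8 rises to a double bond. O7-C2 rises to a double bond. C2-S1 drops to a single bond. At the transition state the reacting atoms form a ring of six atoms.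

What would one guess from the structures alone? The forecaster reasoned that S1 would pull H4 off C4 within that ring. It reasoned that the whole change would pass in a single stage. The forecaster expected H4-C4 to change before H4-S1. It thought that both breaking bonds would be advanced at the transition state, and it concluded that the transition state would be central. The forecaster expected the aldehyde group on C8 to reduce the barrier somewhat. The forecaster guessed a figure for that barrier.

Now I follow the path, and I fix my terms for it. Barriers are counted from the minimum at the reactant end of the path; unless something else is named they are given in electronic energy, in the gas phase, at B3LYP-D3(BJ)/def2-SVP. By bond order is meant the Wiberg bond order in the IAO basis.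

I take H4, S1, C4 and O7 as the atoms to watch. 26% into the stretch of the path in which the bonds change, the electronic energy at B3LYP-D3(BJ)/def2-SVP in the gas phase stands at 31.5 kcal/mol above the minimum at the reactant end of the path; H4-S1 is 2.08 Å long (bond order 0.10), H4-C4 is 1.11 Å long (0.82), C8-O7 is 1.80 Å long (0.64).

Where does the transition state lie? The transition state lies at 52% of the stretch of the path in which the bonds change.

I want the height of that saddle point. The calculation gives a 43.0 kcal/mol barrier in electronic energy above the minimum at the reactant end of the path at ωB97M-V/def2-TZVP//B3LYP-D3(BJ)/def2-SVP in the gas phase. Beside it I set a 37.3 kcal/mol barrier in electronic energy above the minimum at the reactant end of the path at B3LYP-D3(BJ)/def2-SVP in the gas phase. The blind forecast of 35.0 kcal/mol for the barrier in electronic energy above the minimum at the reactant end of the path at B3LYP-D3(BJ)/def2-SVP in the gas phase came out 2.3 kcal/mol too low.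

How far have the bonds come there? The blind forecast that the transition state would be central holds: judged by how far the bond changes have come at the transition state, 43% on average (under 40% early, over 60% late), the transition state is central; the per cent of the stretch says where it lies on the way, which is another measure.

Do the bonds change together or one after the other? C8-O7 is half changed at 43% of the stretch of the path in which the bonds change; H4-C4 is half changed at 60% of that stretch; H4-S1 is half changed at 61% of that stretch. C8-O7 is further along than H4-S1 at the transition state, and at the transition state, H4-C4 is less advanced than C8-O7. On the two bonds of H4, the blind forecast that H4-C4 would change before H4-S1 along the path stays open: the calculation does not settle it. The forecast that the path would run in one stage holds: the path has a single stage.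

I go on down the far side and look at H4, S1, C4 and O7 again. 95% into the stretch of the path in which the bonds change, the electronic energy at B3LYP-D3(BJ)/def2-SVP in the gas phase stands at 19.2 kcal/mol above the minimum at the reactant end of the path; H4-S1 is 1.36 Å long (bond order 0.90), H4-C4 is 1.92 Å long (0.06), C8-O7 is 2.34 Å long (0.04). At 95% of that stretch the path is not yet at its end: the energy there lies 15.2 kcal/mol above the minimum at the product end of the path. I close with a 4.0 kcal/mol reaction energy in electronic energy between the minima at the two ends of the path at B3LYP-D3(BJ)/def2-SVP in the gas phase.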